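I look at `C[C:2]1=[CH:5][NH:1][C:9](=O)C1` beside `[H]/[N:1]=[CH:5]/[C@@:2]1(C)C[C:9]1=O` and start where the forecaster started. The forecaster pictured the step as a shift of the acyl carbon C9 from N1 to C2 across the double bond. I check that against the drawing. The reactant is a five-membered ring. N1 sits between C5 and the carbonyl carbon C9. C2 bears the methyl group and is doubly bonded to C5. In the product N1-C9 breaks and C2-C9 forms. C5-N1 rises to a double bond. C2-C5 drops to a single bond. The four reacting atoms N1, C5, C2 and C9 make a ring of four at the transition state. What remains is a three-membered ring with a ketone, and C2 carries both the methyl group and the imine carbon.

Now the forecaster's reasoning toward its guesses. The forecaster reasoned that breaking the amide bond would cost the delocalisation of the nitrogen lone pair. It reasoned that the conjugation through the alkene would go as well. The forecaster held that the new small-ring ketone would be a costly thing to build. It expected the product to lie well above the reactant. The forecaster argued that a shift of this kind should have no favourable orbital pathway, so it expected a high barrier. The forecaster concluded that the transition state should resemble the product, since it thought the product so high in energy. It expected N1-C9 to be stretched well beyond a bond. It expected C2-C9 to be only partly made and to be the longer of the two distances.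

That is the forecast. I move on to the calculation, geometry before energy.

I begin with where the two bonds start and finish. The calculation gives an N1-C9 distance of 1.38 Å at the reactant end of the path. For the new bond it gives a C2-C9 distance of 1.50 Å at the product end of the path. At the saddle point it finds 1.94 Å for C2-C9 and 2.33 Å for N1-C9 at the transition state. The forecaster's guess that C2-C9 would be the longer distance does not hold. The saddle point carries a single imaginary frequency of 516i cm-1. What moves in that mode? Of the stretching of the two forming and breaking bonds in the imaginary mode, C2-C9 makes up 70%.

Distances are one thing. I want the bonding too, and I need a convention: the charges are IAO charges and the bond orders are of Wiberg's kind, in the IAO basis, at B3LYP-D3(BJ)/def2-SVP. The calculation gives a bond order of 0.40 for C2-C9 at the transition state and a bond order of 0.21 for N1-C9. The other two bonds of the four-ring show a bond order of 1.61 for C5-N1 and a bond order of 1.26 for C2-C5. How far along is each of the two main bonds? N1-C9 has made 84% of its change in bond order. C2-C9 has made 44% of its change in bond order. As for the sequence, along the path C2-C9 lags behind N1-C9, and along the path the bonds change in one stage. On average the two forming and breaking bonds stand at 64% of their change in bond order at the transition state.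

Where does the charge sit while C9 hangs between its two partners? On nitrogen the calculation gives -0.31 e on N1 at the reactant end of the path and then -0.54 e on N1 at the transition state. On the acyl carbon it gives 0.43 e on C9 at the reactant end of the path and then 0.48 e on C9 at the transition state.

Now I need energies. The convention comes once: the level is M06-2X/def2-TZVP//B3LYP-D3(BJ)/def2-SVP in the gas phase and the energies are given in electronic energy, unless something else is named; a barrier is counted from the minimum at the reactant end of the path. For the whole step the calculation gives a reaction energy of 49.3 kcal/mol in electronic energy between the minima at the two ends of the path at M06-2X/def2-TZVP//B3LYP-D3(BJ)/def2-SVP in the gas phase. For the climb it gives a barrier of 72.3 kcal/mol in electronic energy above the minimum at the reactant end of the path at M06-2X/def2-TZVP//B3LYP-D3(BJ)/def2-SVP in the gas phase.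

I go through the guesses one at a time. On the place of the saddle point: the blind forecast that the transition state would be late holds: the saddle point is late. On the forming bond: the blind forecast of 2.05 Å for C2-C9 at the transition state came out 0.11 Å too long, which counts as a hit. On the breaking bond: the forecast of 1.95 Å for N1-C9 came out 0.38 Å too short. On the height of the climb: the blind forecast of 58.0 kcal/mol for the barrier in electronic energy above the minimum at the reactant end of the path at M06-2X/def2-TZVP//B3LYP-D3(BJ)/def2-SVP in the gas phase came out 14.3 kcal/mol too low.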